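`Clc1ccc[n:5]c1.C[C:6]1(C(F)(F)F)[O:8][O:2]1`

Two ring carbons flank N5 in `Clc1ccc[n:5]c1.C[C:6]1(C(F)(F)F)[O:8][O:2]1>>Clc1ccc[n+:5]([O-:8])c1.C[C:6](C(F)(F)F)=[O:2]`, each with one hydrogen, and the chlorine stands on a ring carbon bonded to one of them; C6, in the other molecule, bears a methyl group and a trifluoromethyl group. As drawn, from left to right, this step is an oxidation of a pyridine at nitrogen to its N-oxide by a dioxirane. The left side holds two molecules. `Clc1ccc[n:5]c1` is a pyridine with one chlorine on its six-membered ring. N5 carries no formal charge and is bonded only to its two ring neighbours. `CC1(C(F)(F)F)OO1` is the dioxirane, whose three-membered ring holds one carbon and two oxygens. In the labelled form, `C[C:6]1(C(F)(F)F)[O:8][O:2]1`, each of O8 and O2 is bonded to C6 and to the other oxygen, and C6 has four neighbours: O8, O2, the methyl carbon and the trifluoromethyl carbon. The right side also holds two molecules. In `Clc1ccc[n+:5]([O-:8])c1`, O8 is bonded to N5 and to nothing else; N5 carries a formal positive charge and O8 a formal negative charge. `C[C:6](C(F)(F)F)=[O:2]` is a ketone with no ring, and C6 has three neighbours: O2, the methyl carbon and the trifluoromethyl carbon. One new bond appears on the product side: N5-O8 forms. Two bonds are gone: O8-O2 breaks, and O8-C6 breaks. O8 passes from the dioxirane to N5. O2-C6 rises to a double bond. One set of geometries, optimised at B3LYP-D3(BJ)/def2-SVP, serves both levels; electronic energies in the gas phase are used throughout; by reaction energy is meant the difference between the separate, relaxed molecules of the two sides. For this step the calculation gives a reaction energy of -32.7 kcal/mol at B3LYP/def2-SVP and of -32.9 kcal/mol at B3LYP-D3(BJ)/def2-SVP: a shift of -0.2 kcal/mol. Among the 36 steps counted for this class, the same change of level shifts the reaction energy by -0.7 kcal/mol in the median, by -1.3 kcal/mol to -0.3 kcal/mol in eight of ten; this step, one of those counted, lies over that span. With a further step of this class in hand, take 0.7 kcal/mol off its reaction energy at B3LYP/def2-SVP to estimate the one at B3LYP-D3(BJ)/def2-SVP, give or take 0.6 kcal/mol, that span's farthest reach from its median; such a margin covers the move from one level to the other and says nothing of the error left at the second; a margin of more than half the median (0.6 kcal/mol on 0.7 kcal/mol) leaves the sign of the shift settled in eight cases of ten and its size open between -1.3 kcal/mol and -0.3 kcal/mol: what carries over is which way, not how far. Worked on this step, -32.7 kcal/mol less 0.7 kcal/mol makes -33.4 kcal/mol, where B3LYP-D3(BJ)/def2-SVP gives -32.9 kcal/mol, 0.5 kcal/mol away, inside the margin; the rule aside, only 0.2 kcal/mol separates the value at B3LYP/def2-SVP from the value at B3LYP-D3(BJ)/def2-SVP: the estimate lies further off than that; a step beyond the span's end nearer the median can still lie inside the margin, which is the span's longer side.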